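What happens to this four-membered ring when it opens, and how high is the barrier?

Start with the reaction as drawn: `C[C@H:1]1[C:9](=O)[CH:2]=[C:5]1c1ccccc1Cl>>C/[CH:1]=[C:5](/c1ccccc1Cl)[CH:2]=[C:9]=O`. The ring on the left holds four carbons, in the order C1, C9, C2, C5. C1 carries a methyl group and a hydrogen, and it is the one stereocentre of the reactant. C9 carries the carbonyl oxygen. C2 carries a hydrogen, and C5 carries the ortho-chlorophenyl group. C1 and C9 are joined by a single bond, with the methyl group on one end and the carbonyl oxygen on the other. The aryl group stands next door, on C5, which is bonded to C1 as well.

Now go through the right-hand side atom by atom. The ring is gone. A chain runs from the methyl group through C1, C5 and C2 to C9, and C9 ends in the oxygen as a ketene. Of the four ring bonds, C9-C1 breaks. That leaves C1 and C9 each one bond short. C1 makes this up towards C5, where C5-C1 rises to a double bond. C9 makes it up towards C2, where C9-C2 rises to a double bond. C5 and C2 must each stay at four bonds, so C2-C5 drops to a single bond. One bond breaks, three change their order, and every substituent stays on the atom that carried it in the ring. The aryl ring keeps its chlorine and takes no part in the bond changes. That is the whole step as drawn: one ring on the left, one open chain on the right, and what remains to ask is how high the saddle point between them stands.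

No structure was relaxed in a solvent: each number there rests on single points at the gas-phase geometries and is set against the gas phase; energies are electronic, at B3LYP-D3(BJ)/def2-SVP, the barrier counted from the minimum at the reactant end of the path; 0.5 kcal/mol or less counts as about the same. In the calculation, the opening of the ring has a barrier of 29.0 kcal/mol in the gas phase. Acetonitrile raises the barrier by 1.9 kcal/mol in the conductor-like model and raises it by 2.0 kcal/mol in SMD. Toluene raises the barrier by 1.0 kcal/mol in the conductor-like model and raises it by 1.2 kcal/mol in SMD. In the conductor-like model the barrier comes out 0.9 kcal/mol higher in acetonitrile than in toluene. By charge is meant the IAO charge. The labelled atoms are the four ring carbons C1, C2, C5 and C9 as drawn, and at them C9-C1 breaks, C9-C2 and C5-C1 each rise to a double bond, and C2-C5 drops to a single bond. At the transition state the labelled atoms bear 0.16 e more charge, signs aside, than at the reactant end of the path. Of every 100 steps computed alike whose labelled atoms bear over 0.10 e more charge, signs aside, at the transition state, acetonitrile in the conductor-like model lowers the barrier in 64, leaves it about the same in 20 and raises it in 16: this step is one of the 16 with the higher barrier; in SMD acetonitrile raises this step's barrier.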